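What sits on the reacting atoms? In the five-membered ring of `O=[c:5]1[o:9][c:8](-c2cccc([N+](=O)[O-])c2)[n:3][s:1]1`, C8 carries an aryl ring with a nitro group in the meta position, C5 carries an exocyclic oxygen, and N3 joins S1 to C8. The reaction as drawn is `O=[N+]([O-])c1cccc(-[c:8]2[o:9][c:5](=O)[s:1][n:3]2)c1>>O=[C:5]=[O:9].O=[N+]([O-])c1cccc([C:8]#[N+:3][S-:1])c1`.

As drawn, from left to right, this step is a loss of carbon dioxide from a 1,3,4-oxathiazol-2-one to a nitrile sulfide.

What has to change? Two bonds must break, C8-O9 and S1-C5. The drawn products keep C5, O9 and the exocyclic oxygen in carbon dioxide, and C8, N3 and S1 in the nitrile sulfide on the aryl ring.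

What could one expect before any energy is known? The forecaster reasoned that carbon dioxide would be a very stable molecule to release. It reasoned that the nitrile sulfide would be a high-energy dipole, and it expected the electronic energy to end above the reactant. The forecaster argued that a ring of this type would need sustained heating. It judged that the barrier should exceed the reaction energy, since two bonds would have to stretch at the saddle point.

How high is the barrier, then? A height means nothing until its terms are fixed. What follows is electronic energy at ωB97M-V/def2-TZVP on geometries from B3LYP-D3(BJ)/def2-SVP in the gas phase wherever nothing else is named, with each barrier counted from the reactant at its lowest located minimum. The calculation gives the step a 43.3 kcal/mol barrier in electronic energy above the reactant at its lowest located minimum at ωB97M-V/def2-TZVP//B3LYP-D3(BJ)/def2-SVP in the gas phase. On the height of this climb, the blind forecast of 33.0 kcal/mol for the barrier in electronic energy above the reactant at its lowest located minimum at ωB97M-V/def2-TZVP//B3LYP-D3(BJ)/def2-SVP in the gas phase was 10.3 kcal/mol too low.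

How much of that number belongs to the method? The geometries can stay fixed while the method changes. The barrier in electronic energy above the reactant at its lowest located minimum in the gas phase, always with the saddle point and the minima on both sides as optimised at B3LYP-D3(BJ)/def2-SVP, comes to 35.2 kcal/mol at B3LYP-D3(BJ)/def2-SVP, 40.0 kcal/mol at M06-2X/6-311+G(d,p), 39.9 kcal/mol at ωB97X-D/6-311+G(d,p) and 43.3 kcal/mol at ωB97M-V/def2-TZVP. Taking the geometry's own method as the reference, going from B3LYP-D3(BJ)/def2-SVP to M06-2X/6-311+G(d,p)//B3LYP-D3(BJ)/def2-SVP, in electronic energy in the gas phase, raises the barrier, counted from the reactant at its lowest located minimum, by 4.8 kcal/mol. Likewise, going from B3LYP-D3(BJ)/def2-SVP to ωB97X-D/6-311+G(d,p)//B3LYP-D3(BJ)/def2-SVP, in electronic energy in the gas phase, raises the barrier, counted from the reactant at its lowest located minimum, by 4.7 kcal/mol.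

What does a surrounding continuum do to the barrier? Two solvents, each in two models, can answer that. Going from the gas phase to a conductor-like polarizable continuum model of acetonitrile at B3LYP-D3(BJ)/def2-SVP, in electronic energy, moves the barrier, counted from the reactant at its lowest located minimum, by 0.7 kcal/mol, which counts as about the same, and going from the gas phase to the SMD (solvation model based on density) continuum model of acetonitrile at B3LYP-D3(BJ)/def2-SVP, in electronic energy, lowers the barrier, counted from the reactant at its lowest located minimum, by 1.3 kcal/mol. Going from the gas phase to a conductor-like polarizable continuum model of toluene at B3LYP-D3(BJ)/def2-SVP, in electronic energy, moves the barrier, counted from the reactant at its lowest located minimum, by 0.3 kcal/mol, which counts as about the same, and going from the gas phase to the SMD (solvation model based on density) continuum model of toluene at B3LYP-D3(BJ)/def2-SVP, in electronic energy, moves the barrier, counted from the reactant at its lowest located minimum, by 0.7 kcal/mol, which counts as about the same.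

Where does the step lead? The path has a reaction energy of 18.5 kcal/mol in electronic energy between the minima at the two ends of the path at ωB97M-V/def2-TZVP//B3LYP-D3(BJ)/def2-SVP in the gas phase. It also has a reaction energy of 9.0 kcal/mol in electronic energy between the minima at the two ends of the path at B3LYP-D3(BJ)/def2-SVP in the gas phase. The fragments come to a reaction energy of 23.1 kcal/mol in electronic energy between the separate, relaxed molecules of the two sides at ωB97M-V/def2-TZVP//B3LYP-D3(BJ)/def2-SVP in the gas phase. The blind forecast of 9.0 kcal/mol for the reaction energy in electronic energy between the separate, relaxed molecules of the two sides at ωB97M-V/def2-TZVP//B3LYP-D3(BJ)/def2-SVP in the gas phase was 14.1 kcal/mol too low.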